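`O=[C:1]=[CH:4]Br.C1COC([CH:7]=[O:6])O1>>O=[C:1]1[C@H:4](Br)[C@@H:7](C2OCCO2)[O:6]1`

`O=[C:1]=[CH:4]Br.FC(F)(F)c1cccc([CH:7]=[O:6])c1>>O=[C:1]1[C@H:4](Br)[C@@H:7](c2cccc(C(F)(F)F)c2)[O:6]1`

As drawn, from left to right, either reaction is a [2+2] cycloaddition of a ketene with a carbonyl compound to a beta-lactone.

The two reactions differ at one place, the group on C7: 1,3-dioxolan-2-yl in the 1,3-dioxolan-2-yl member, 3-(trifluoromethyl)phenyl in the 3-(trifluoromethyl)phenyl member. The 1,3-dioxolan-2-yl group is a saturated five-membered ring of three carbons and two oxygens, attached through the carbon that lies between the two oxygens. The 3-(trifluoromethyl)phenyl group is a benzene ring attached through one ring carbon, with one ring atom between that carbon and the carbon bearing the trifluoromethyl group. In each member the group stands directly on C7, an atom that gains a bond. The partner is the same bromoketene in both reactions: C1 is the central ketene carbon, double-bonded to its oxygen and to C4, and C4 carries hydrogen and bromine. C7 is the carbonyl carbon of the aldehyde, double-bonded to O6 and carrying hydrogen. Two bonds form, C4-C7 and C1-O6, and no bond breaks as drawn. C4-C1 drops to a single bond, and C7-O6 drops to a single bond. Each product holds a four-membered ring of three carbons and one oxygen. That ring runs C1, C4, C7, O6 and closes back on C1; C1 keeps the ketene oxygen as a carbonyl group outside the ring, C4 bears the bromine and C7 the varied group.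

Gaps of 1.0 kcal/mol or less are left uncalled; the barriers are given in electronic energy, all of them at B3LYP-D3(BJ)/def2-SVP; each structure is the one optimised in the gas phase, with the solvent model added by a single-point calculation; the two barriers have the same kind of zero: the separated molecules.

The 1,3-dioxolan-2-yl member's barrier stands at 11.3 kcal/mol and the 3-(trifluoromethyl)phenyl member's at 11.5 kcal/mol in the gas phase; with 0.2 kcal/mol between the two, the barriers are too close to call.

In a conductor-like polarizable continuum model of toluene the barrier is 12.2 kcal/mol for the 1,3-dioxolan-2-yl member and 10.3 kcal/mol for the 3-(trifluoromethyl)phenyl member: the 3-(trifluoromethyl)phenyl member has the lower barrier, by 1.9 kcal/mol.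

Going from the gas phase to the conductor-like model of toluene, the barrier of the 1,3-dioxolan-2-yl member moves by +0.9 kcal/mol, that of the 3-(trifluoromethyl)phenyl member by -1.2 kcal/mol; taken as the 3-(trifluoromethyl)phenyl member's barrier less the 1,3-dioxolan-2-yl member's, the gap is +0.2 kcal/mol in the gas phase and -1.9 kcal/mol in the conductor-like model of toluene, a move of 2.1 kcal/mol.

Among 458 counted pairs that 356 reactions of the class form, barriers move by 0.5 kcal/mol in the median, gaps by 0.3 kcal/mol, each taken without its sign; in eight of ten pairs the gap moves by 0.7 kcal/mol at most; the order that is called in the gas phase, in 335 pairs, stands in the conductor-like model of toluene in 318, is turned round in none and is too close to call in 17; the count takes in this pair too.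

As for a further pair of this class, the gap in the conductor-like model of toluene is usually found within 0.7 kcal/mol of the gap in the gas phase; the barriers themselves move somewhat further: 0.5 kcal/mol in the median against 0.3 kcal/mol, less than twice as far; these numbers are on the change of medium alone, not on how true the continuum model is.

This pair's gap moves by 2.1 kcal/mol, beyond the allowance of 0.7 kcal/mol; the order of the two is too close to call in the gas phase and called in the conductor-like model of toluene, with the 3-(trifluoromethyl)phenyl member the lower.

How often such an estimate holds was counted on some computed cases of the class; for further cases it may hold less often.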